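`O=c1o[cH:4][cH:6][cH:2][cH:5]1.CC(=O)N(C)[CH:1]=[CH2:7]`

I start with the drawing. C4 carries the ring oxygen. C5 sits beside the ring's carbonyl carbon. C6 and C2 lie between those two ends. On the other molecule, C1 carries a nitrogen with a methyl and an acetyl group. C7 is the bare methylene end.

The step I have to run: `O=c1o[cH:4][cH:6][cH:2][cH:5]1.CC(=O)N(C)[CH:1]=[CH2:7]>>CC(=O)N(C)[C@@H:1]1[C@H:5]2C(=O)O[C@H:4]([CH:6]=[CH:2]2)[CH2:7]1`.

As drawn, from left to right, this step is a Diels-Alder reaction of a 2-pyrone with an alkene.

Two bonds form, C5-C1 and C4-C7. C2-C6 rises to a double bond. C5-C2 drops to a single bond. C6-C4 drops to a single bond. C1-C7 drops to a single bond. I commit to that bond picture and move on.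

How high is the climb? The forecaster reasoned that the ring must give up some stabilization and pucker. That should raise the cost. The forecaster reasoned that the match of an electron-poor ring with an electron-rich alkene should lower the barrier. It thought the acceleration real but moderate because the nitrogen lone pair is shared with the carbonyl. The forecaster reasoned that two pi bonds becoming two sigma bonds should release a lot of energy. It expected the lost delocalization and the bridged ring to take back a fair share.

I settle the convention now: what follows is electronic energy at ωB97M-V/def2-TZVP on geometries from B3LYP-D3(BJ)/def2-SVP in the gas phase wherever nothing else is named, with each barrier counted from the separated molecules.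

The calculation gives a barrier of 22.0 kcal/mol in electronic energy above the separated molecules at ωB97M-V/def2-TZVP//B3LYP-D3(BJ)/def2-SVP in the gas phase.

The blind forecast of 24.0 kcal/mol for the barrier in electronic energy above the separated molecules at ωB97M-V/def2-TZVP//B3LYP-D3(BJ)/def2-SVP in the gas phase was 2.0 kcal/mol too high, which counts as a hit.

I move the zero to the complex of the two partners. From that minimum I get a barrier of 29.7 kcal/mol in electronic energy above the complex of the two partners at ωB97M-V/def2-TZVP//B3LYP-D3(BJ)/def2-SVP in the gas phase.

How far apart do the two zeros lie? Counted from the complex of the two partners the barrier in electronic energy at B3LYP-D3(BJ)/def2-SVP in the gas phase is 10.0 kcal/mol higher than counted from the separated molecules. Keep basis-set superposition in mind: with a double-zeta basis, partners that sit close use each other's basis functions, so the complex and the saddle point both come out a few kcal/mol too low relative to the separated molecules.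

Now I freeze the geometries and change the method alone. On the geometries optimised at B3LYP-D3(BJ)/def2-SVP, the saddle point's and those of the minima on both sides, the barrier in electronic energy above the separated molecules in the gas phase comes to 16.2 kcal/mol at B3LYP-D3(BJ)/def2-SVP, 19.4 kcal/mol at M06-2X/6-311+G(d,p), 21.8 kcal/mol at M06-2X/def2-TZVP, 16.4 kcal/mol at PBE0-D3(BJ)/def2-TZVP and 22.0 kcal/mol at ωB97M-V/def2-TZVP.

I take the shifts one at a time. Going from B3LYP-D3(BJ)/def2-SVP to M06-2X/6-311+G(d,p)//B3LYP-D3(BJ)/def2-SVP, in electronic energy in the gas phase, raises the barrier, counted from the separated molecules, by 3.2 kcal/mol. Next, going from B3LYP-D3(BJ)/def2-SVP to M06-2X/def2-TZVP//B3LYP-D3(BJ)/def2-SVP, in electronic energy in the gas phase, raises the barrier, counted from the separated molecules, by 5.6 kcal/mol. Then, going from B3LYP-D3(BJ)/def2-SVP to PBE0-D3(BJ)/def2-TZVP//B3LYP-D3(BJ)/def2-SVP, in electronic energy in the gas phase, moves the barrier, counted from the separated molecules, by 0.2 kcal/mol, which counts as about the same.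

Where does the step lead? The path ends with a reaction energy of -15.3 kcal/mol in electronic energy between the minima at the two ends of the path at ωB97M-V/def2-TZVP//B3LYP-D3(BJ)/def2-SVP in the gas phase.

I also note a reaction energy of -7.9 kcal/mol in electronic energy between the minima at the two ends of the path at B3LYP-D3(BJ)/def2-SVP in the gas phase.

The separate molecules give a reaction energy of -23.6 kcal/mol in electronic energy between the separate, relaxed molecules of the two sides at ωB97M-V/def2-TZVP//B3LYP-D3(BJ)/def2-SVP in the gas phase.

The blind forecast of -18.0 kcal/mol for the reaction energy in electronic energy between the separate, relaxed molecules of the two sides at ωB97M-V/def2-TZVP//B3LYP-D3(BJ)/def2-SVP in the gas phase was 5.6 kcal/mol too high.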